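`C1CCC(=[S:9])CC1.C1CC1[C:1](=[O:3])[O:4][OH:7]`

Let us draw the two molecules on the board and start with what is attached to what. On the left we have a six-membered carbon ring, and one ring carbon carries S9 through a double bond. Its partner has a three-membered carbon ring bonded to the carbonyl carbon C1. C1 also bears the doubly bonded O3 and the oxygen O4, and O4 carries O7, which in turn carries H7.

Written out with its labels, the step is `C1CCC(=[S:9])CC1.C1CC1[C:1](=[O:3])[O:4][OH:7]>>C1CCC(=[S:9]=[O:7])CC1.C1CC1[C:1]([OH:3])=[O:4]`. The step drawn here, read from left to right, is an oxidation of a thiocarbonyl compound at sulfur to a sulfine (a thiocarbonyl oxide) by a peracid.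

Now we can count the changes on the board. S9-O7 forms and O7-O4 breaks, so O7 passes from the peracid to the sulfur. O7-H7 breaks and H7-O3 forms, so the hydrogen passes to the former carbonyl oxygen. In the same step, C1-O3 drops to a single bond and O4-C1 rises to a double bond.

The saddle point for this reorganisation and the minima on both sides were optimised at B3LYP-D3(BJ)/def2-SVP. The other two levels are single points on those optimised structures. So we have two questions for the board. How high is the barrier at each level? And how far apart do the levels place the two sides of the reaction?

Unless something else is named, barriers are counted from the separated molecules and given in electronic energy, in the gas phase, at B3LYP-D3(BJ)/def2-SVP. For the saddle point, the calculation gives a barrier of 8.9 kcal/mol at B3LYP-D3(BJ)/def2-SVP in the gas phase, in electronic energy, above the separated molecules. The first single point brings a barrier of 23.6 kcal/mol at M06-2X/def2-TZVP//B3LYP-D3(BJ)/def2-SVP in the gas phase, in electronic energy, above the separated molecules. The second single point brings a barrier of 13.5 kcal/mol at PBE0-D3(BJ)/def2-TZVP//B3LYP-D3(BJ)/def2-SVP in the gas phase, in electronic energy, above the separated molecules.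

Now we turn to the two sides of the reaction, with the sulfur compound and the peracid on the left and the two products on the right. For this pair the calculation has a reaction energy of -39.1 kcal/mol at B3LYP-D3(BJ)/def2-SVP in the gas phase, in electronic energy, between the separate, relaxed molecules of the two sides. Next on the board we write a reaction energy of -50.6 kcal/mol at M06-2X/def2-TZVP//B3LYP-D3(BJ)/def2-SVP in the gas phase, in electronic energy, between the separate, relaxed molecules of the two sides. Beneath it goes a reaction energy of -52.8 kcal/mol at PBE0-D3(BJ)/def2-TZVP//B3LYP-D3(BJ)/def2-SVP in the gas phase, in electronic energy, between the separate, relaxed molecules of the two sides.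

Back at the saddle point, we set each single-point barrier against the level of the optimisation, keeping the same order. With B3LYP-D3(BJ)/def2-SVP as the reference, M06-2X/def2-TZVP//B3LYP-D3(BJ)/def2-SVP gives a barrier, counted from the separated molecules, that is 14.7 kcal/mol higher, in electronic energy in the gas phase. Turning to the remaining level, with B3LYP-D3(BJ)/def2-SVP as the reference, PBE0-D3(BJ)/def2-TZVP//B3LYP-D3(BJ)/def2-SVP gives a barrier, counted from the separated molecules, that is 4.6 kcal/mol higher, in electronic energy in the gas phase. Outside that comparison, ωB97M-V/def2-TZVP, which benchmarks usually find more accurate, gives this step a barrier of 20.1 kcal/mol and a reaction energy of -50.5 kcal/mol on the same geometries.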